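Which groups sit on or next to the reacting atoms in `[BH3-:7][NH3+:6].CC(C)/[CH:9]=[N:8]/C>>[BH2:7][NH2:6].CC(C)[CH2:9][NH:8]C`? Two molecules stand on the left. In ammonia borane, `[BH3-:7][NH3+:6]`, boron B7 carries three hydrogens and a formal negative charge, nitrogen N6 carries three hydrogens and a formal positive charge, and a single line joins them. In the imine `C/[N:8]=[CH:9]/C(C)C`, C9 carries one hydrogen and an isopropyl group, N8 carries a methyl group, and a double bond joins C9 to N8. Two of the hydrogens are named here after the atoms they start on: H6 on N6 and H7 on B7. The isopropyl and methyl groups bear no labels; they stand beside the reacting atoms and reappear unchanged on the right.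

Where do the named hydrogens end up? In the amine `C[NH:8][CH2:9]C(C)C`, the former H6 stands on N8 and the former H7 stands on C9. So the nitrogen of the imine receives the hydrogen drawn on nitrogen, and the carbon receives the hydrogen drawn on boron. C9 now carries two hydrogens and the isopropyl group, and N8 carries one hydrogen, the methyl group and C9.

What remains of ammonia borane? The right side shows `[BH2:7][NH2:6]`, with two hydrogens on B7, two on N6, and neither atom bearing a formal charge. B7 and N6 stay joined in both drawings. The four unnamed hydrogens on these two atoms keep their places.

Each number in a solvent rests on single points at the gas-phase geometries, in electronic energy at B3LYP-D3(BJ)/def2-SVP, and is set against the gas phase; the barrier is counted from the complex of the two partners; up to 0.5 kcal/mol counts as about the same. The calculation finds a barrier of 18.1 kcal/mol in the gas phase. In the conductor-like model acetonitrile raises the barrier by 4.9 kcal/mol and toluene raises it by 2.8 kcal/mol. In SMD acetonitrile raises the barrier by 5.6 kcal/mol and toluene raises it by 3.0 kcal/mol. The two continuum models part most for acetonitrile: SMD gives a barrier 0.7 kcal/mol higher than the conductor-like model.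

The charges are IAO charges. The named atoms are boron B7, nitrogen N6 and the hydrogens H6 and H7 of ammonia borane, with carbon C9 and nitrogen N8 of the imine; H6-N6 and B7-H7 break, H6-N8 and H7-C9 form, and C9-N8 drops to a single bond. At the transition state the named atoms bear about as much charge, signs aside, as at the reactant end of the path. Of every 100 steps computed alike whose named atoms bear about as much charge, signs aside, at the transition state, acetonitrile in the conductor-like model lowers the barrier in 51, leaves it about the same in 33 and raises it in 16: this step is one of the 16 with the higher barrier; in SMD acetonitrile raises this step's barrier.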